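The forecaster thought of the ester group at once. Here is the step as drawn: `CO[C:5](=O)[C@@:7]1(C)[CH:4]=[CH:1][CH:3]=[C:6]1OC(F)(F)F>>CO[C:5](=O)[C@@H:4]1[C:7](C)=[C:6](OC(F)(F)F)[CH:3]=[CH:1]1`. As drawn, from left to right, this step is a [1,5]-sigmatropic shift of an acyl group around a cyclopentadiene ring.

I read the drawing myself before anything else. The ring has five carbons. C7 carries the methyl group and the ester group, and C5 is the carbonyl carbon of that ester. So C7 has four carbon neighbours: C5, C4, C6 and the methyl carbon. C6 carries the trifluoromethoxy group. C4, C1 and C3 each carry one hydrogen. In the reactant the ring double bonds are C4-C1 and C3-C6. C4 is the ring neighbour of C7, so C5 moves by one ring position.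

Now the product side. C4 holds the ester group and its hydrogen. C7 keeps the methyl group. C6 keeps the trifluoromethoxy group. The ring double bonds are now C7-C6 and C1-C3. I write the changes down one at a time. C5-C7 breaks. C5-C4 forms. C7-C6 rises to a double bond. C1-C3 rises to a double bond. C4-C1 drops to a single bond. C3-C6 drops to a single bond. That is all the drawing gives me, and I commit to it.

Next I walk through the forecaster's reasoning. The forecaster pictured C5 bridging C7 and C4 at the transition state. It reasoned that an ester carbon should migrate more readily than a methyl group because its carbonyl pi system could accept electron density from the pentadienyl fragment. It thought the trifluoromethoxy group on C6 should raise the barrier slightly. It judged that the product should be somewhat more stable than the reactant. The forecaster guessed a barrier height from these points. It expected both partial bonds to C5 to be long and weak. It expected C5-C7 to be slightly shorter than C5-C4. It expected a nearly symmetric geometry and concluded that the transition state should be central.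

I put that down and turn to the calculation, one question at a time. My first question is the energy. Unless something else is named, an energy here is an electronic energy at ωB97M-V/def2-TZVP on geometries from B3LYP-D3(BJ)/def2-SVP in the gas phase and a barrier is counted from the reactant at its lowest located minimum. How high is the climb? On the geometries optimised at B3LYP-D3(BJ)/def2-SVP, the saddle point's and those of the minima on both sides, the barrier in electronic energy above the reactant at its lowest located minimum in the gas phase comes to 27.8 kcal/mol at B3LYP-D3(BJ)/def2-SVP, 27.6 kcal/mol at B3LYP-D3(BJ)/6-31G(d), 27.4 kcal/mol at PBE0-D3(BJ)/def2-TZVP, 29.0 kcal/mol at ωB97X-D/def2-SVP and 30.4 kcal/mol at ωB97M-V/def2-TZVP. The blind forecast of 27.0 kcal/mol for the barrier in electronic energy above the reactant at its lowest located minimum at ωB97M-V/def2-TZVP//B3LYP-D3(BJ)/def2-SVP in the gas phase proved 3.4 kcal/mol too low.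

My second question concerns the two ends of the path. The calculation places a -3.1 kcal/mol reaction energy between the reactant and the product, each at its lowest located minimum, in electronic energy at ωB97M-V/def2-TZVP//B3LYP-D3(BJ)/def2-SVP in the gas phase between them.

My third question is the shape of the path. Along the path the bonds change in one stage. The transition state has a single imaginary frequency of 612i cm-1. I take that mode apart next. C5-C4 makes up 51% of the stretching of the two forming and breaking bonds in the imaginary mode, and C5-C7 makes up 49% of the stretching of the two forming and breaking bonds in the imaginary mode.

Now I go to the lengths, one bond at a time. The path opens with C5-C7 measuring 1.54 Å at the reactant end of the path. The optimised transition state has C5-C7 measuring 1.89 Å at the transition state. The forecast of 2.08 Å for C5-C7 proved 0.19 Å too long.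

I move to the other partner of C5. The same structure has C5-C4 measuring 1.89 Å. The forecast of 2.18 Å for C5-C4 proved 0.29 Å too long. The path closes with C5-C4 measuring 1.52 Å at the product end of the path. I set the two partial bonds side by side. C5-C4 at the transition state, 1.89 Å, and C5-C7, 1.89 Å, are about the same.

Lengths alone leave me short of the electrons, so I look at the bond orders. The bond orders are of Wiberg's kind, in the IAO basis and the charges are IAO charges, at B3LYP-D3(BJ)/def2-SVP. The two partial bonds have C5-C4 with a bond order of 0.43 at the transition state and C5-C7 with a bond order of 0.43. I go around the ring next. It has C7-C6 with a bond order of 1.28 and C1-C3 with a bond order of 1.42. The remaining pair is C4-C1 with a bond order of 1.36 and C3-C6 with a bond order of 1.42.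

I check the charges on the atoms at the centre of the change. The carbonyl carbon has C5 with a charge of 0.51 e at the reactant end of the path and C5 with a charge of 0.52 e at the transition state. Its old ring partner has C7 with a charge of -0.03 e at the reactant end of the path and C7 with a charge of -0.01 e at the transition state. Its new ring partner has C4 with a charge of -0.14 e at the reactant end of the path and C4 with a charge of -0.15 e at the transition state.

My last question is where the transition state lies on the path. C5-C4 has covered 44% of the way to its product bond order. C5-C7 has covered 54% of the way to its product bond order. The two forming and breaking bonds have made 49% of their change in bond order on average. The blind forecast that the transition state would be central holds: this is a central transition state.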